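`[CH2:9]=[O+:2][O-:6].COc1ccccc1[CH:4]=[CH2:7]>>COc1ccccc1[CH:4]1[CH2:9][O:2][O:6][CH2:7]1`

`[CH2:9]=[O+:2][O-:6].CC(C)(C)[CH:4]=[CH2:7]>>CC(C)(C)[CH:4]1[CH2:9][O:2][O:6][CH2:7]1`

Taken from left to right as drawn, the one reaction is a 1,3-dipolar cycloaddition of a carbonyl oxide to an alkene and so is the other.

In the 2-methoxyphenyl member and the tert-butyl member alike, the left-hand side holds two separate molecules, and one of them is the same carbonyl oxide: C9 is doubly bonded to O2, which carries the formal positive charge, and O2 is singly bonded to O6, which carries the formal negative charge. The other molecule in each member is an alkene, with a double bond between C4, which bears the group, and the methylene end C7. The right-hand side of each member is one molecule, built on a five-membered ring of three carbon atoms and two oxygen atoms. Two bonds stand there that the left-hand side lacks: C9-C4 forms and O6-C7 forms. C9-O2 drops to a single bond, C4-C7 drops to a single bond, and the formal charges are gone. The one group that is changed stands on C4, an atom whose bonds change: an alkene carbon on the left-hand side, a ring carbon between C9 and C7 on the right-hand side. In the 2-methoxyphenyl member, a benzene ring is joined to C4 through one ring carbon, and its methoxy group stands on the adjacent ring carbon, further off from the changing bonds. In the tert-butyl member, a quaternary carbon bearing three methyl groups is joined to C4.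

Two reaction energies within 1.0 kcal/mol of each other are too close to call; otherwise the more negative one is named as the lower; the four numbers rest on the structures optimised at B3LYP-D3(BJ)/def2-SVP, on which the harmonic frequencies are computed at the same level; the reaction energies compared come from the single level B3LYP-D3(BJ)/def2-SVP, for the gas phase; one definition serves both members: right-hand side less left-hand side, taken between the separate, relaxed molecules of the two sides; the conditions behind a free energy are an ideal gas at 1 atm for each molecule, and 298.15 K; where two molecules become one, the free motion of two is traded for vibration in one, and the entropy so lost puts the reaction energy in free energy above the electronic one.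

Taken in electronic energy, the reaction energy is -65.2 kcal/mol in the 2-methoxyphenyl member's case and -66.7 kcal/mol in the tert-butyl member's; the difference comes to 1.5 kcal/mol, and the lower value belongs to the tert-butyl member.

The 2-methoxyphenyl member's reaction energy in free energy amounts to -46.7 kcal/mol, the tert-butyl member's to -48.4 kcal/mol; the tert-butyl member's reaction energy is the lower of the two, by 1.7 kcal/mol.

The tert-butyl member's reaction energy less the 2-methoxyphenyl member's equals the energy of an exchange on paper, in which the tert-butyl member's reaction runs forwards and the 2-methoxyphenyl member's backwards.

The 2-methoxyphenyl member's reaction energy shifts by +18.5 kcal/mol between electronic energy and free energy; the tert-butyl member's shifts by +18.3 kcal/mol; that takes the difference from -1.5 kcal/mol to -1.7 kcal/mol: a change of 0.2 kcal/mol.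

In this class, where 196 pairs of 175 reactions are counted, by size, reaction energies shift by 17.9 kcal/mol in the median and differences change by 0.4 kcal/mol; eight in ten differences change by no more than 0.8 kcal/mol; for the 136 pairs that can be ranked in electronic energy, the ranking in free energy is the same in 121, reversed in none and too close to call in 15; this pair is part of that count.

If a further pair from the class is to be judged, take the difference as it stands in electronic energy and use that value in free energy: eight pairs out of ten stay within 0.8 kcal/mol; the lower member stays the lower in 121 of 136 pairs that can be ranked; the 0.4 kcal/mol of a difference compares with 17.9 kcal/mol for a reaction energy on its own: at least double; what is measured is the change of the kind of energy, not the error of the harmonic treatment.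

In this pair the difference changes by 0.2 kcal/mol, within the rule's 0.8 kcal/mol; the tert-butyl member stays the lower member, in electronic energy and in free energy.

How often such an estimate holds was counted on some computed cases of the class; for further cases it may hold less often.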